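The nitrile oxide `Fc1ccc([C:2]#[N+:9][O-:6])cc1` carries a para-fluorophenyl ring on its carbon end C2, while its oxygen end O6 bears a formal negative charge and has no substituent; the nitrogen N9 between them is formally positive. The partner `C[C:4]1=[CH:1]C1` is a ring of three carbons whose double bond joins C4, which holds a methyl group, to C1, which holds a hydrogen. The two ends of that double bond are different, so the dipole can add in two orientations. On the path named methyl-bearing carbon at oxygen, C2-C1 forms and O6-C4 forms, giving `C[C@@:4]12C[C@@H:1]1[C:2](c1ccc(F)cc1)=[N:9][O:6]2`. On the path named methyl-bearing carbon at carbon, C2-C4 forms and O6-C1 forms, giving `C[C@:4]12C[C@H:1]1[O:6][N:9]=[C:2]2c1ccc(F)cc1`. In each product a new ring of five atoms shares an edge with the three-membered carbon ring, and in each case the reacting atoms form a ring of five atoms at the transition state.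

From the structures alone, the forecaster reasoned that the methyl group on C4 would push electron density toward C1. It reasoned that the carbon end of the dipole should be its electrophilic end, so that the main interaction would pair C2 with C1 and leave O6 for C4. The forecaster argued that the aryl ring on C2 would find room beside the hydrogen of C1, whereas it expected the aryl ring and the methyl group to press on one another in the other orientation. The forecaster judged that the two effects would reinforce each other, but it expected the reactive three-membered ring to mute the discrimination. The forecaster expected that the path with oxygen on the methyl-bearing carbon would have the lower barrier.

For the energies, barriers are counted from the separated molecules; unless something else is named they are given in electronic energy, in the gas phase, at ωB97M-V/def2-TZVP//B3LYP-D3(BJ)/def2-SVP. On the question of orientation, the blind forecast that the methyl-bearing carbon at oxygen path would have the lower barrier holds: the barrier in electronic energy above the separated molecules at ωB97M-V/def2-TZVP//B3LYP-D3(BJ)/def2-SVP in the gas phase on the methyl-bearing carbon at oxygen path, 9.7 kcal/mol, is lower than that on the methyl-bearing carbon at carbon path, 11.9 kcal/mol. The blind forecast of 2.5 kcal/mol for the gap by which the methyl-bearing carbon at oxygen path would lie below the other, both barriers taken in electronic energy above the separated molecules at ωB97M-V/def2-TZVP//B3LYP-D3(BJ)/def2-SVP in the gas phase, came out 0.3 kcal/mol too large, which counts as a hit. In the computed comparison, the barrier in electronic energy above the separated molecules at ωB97M-V/def2-TZVP//B3LYP-D3(BJ)/def2-SVP in the gas phase of the methyl-bearing carbon at carbon path lies 2.2 kcal/mol above that of the methyl-bearing carbon at oxygen path. Among the orientations examined, the methyl-bearing carbon at oxygen path is favoured over the methyl-bearing carbon at carbon path, of the paths computed.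

The next question is how the two saddle points look. For what follows, the charges are IAO charges and the bond orders are of Wiberg's kind, in the IAO basis, at B3LYP-D3(BJ)/def2-SVP. Along the reaction coordinate, the transition state is early in both paths. With C2 bound for the hydrogen-bearing carbon, C2-C1 stands at 23% of its change in bond order at the transition state of the methyl-bearing carbon at oxygen path, and O6-C4 stands at 16% of its change in bond order. In the other orientation, C2-C4 stands at 23% of its change in bond order at the transition state of the methyl-bearing carbon at carbon path, and O6-C1 stands at 20% of its change in bond order. On the dipole's side, the two paths are about the same in the charge on C2 and the charge on O6, all at the transition state. The alkene carbons are where the charges differ: one saddle point carries -0.20 e on C1 at the transition state of the methyl-bearing carbon at oxygen path and 0.06 e on C4. Its rival carries -0.02 e on C4 at the transition state of the methyl-bearing carbon at carbon path and -0.12 e on C1. As to the products, the reaction energy in electronic energy between the separate, relaxed molecules of the two sides at ωB97M-V/def2-TZVP//B3LYP-D3(BJ)/def2-SVP in the gas phase on the methyl-bearing carbon at oxygen path, -75.7 kcal/mol, is lower than that on the methyl-bearing carbon at carbon path, -72.6 kcal/mol. At the level of the geometries themselves, the barrier in electronic energy above the separated molecules at B3LYP-D3(BJ)/def2-SVP in the gas phase on the methyl-bearing carbon at oxygen path, 5.7 kcal/mol, is lower than that on the methyl-bearing carbon at carbon path, 7.9 kcal/mol.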